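`C[C:7](N)=[CH2:4].[H]/N=N\[CH:1]=N/[H]`

Which bonds have to be made and broken among C1, C4, C7 and H1 in `C[C:7](N)=[CH2:4].[H]/N=N\[CH:1]=N/[H]>>[H]/N=N\[C:1](=N\[H])[CH2:4][CH:7](C)N`? A class here gathers steps in which the same bonds change; in this step a carbon-carbon bond forms, a carbon-hydrogen bond forms, a carbon-hydrogen bond breaks and a carbon-carbon double bond becomes a single bond; its fellow members are steps that start from two molecules, from a public data set, recomputed here. Of a structure only the changing bonds, and which of them have an atom in common, decide on membership; 10 non-hydrogen atoms is the largest member's size.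

What are the two molecules? One is `[CH2:4]=[C:7](C)N`, an alkene of three carbons: C7 bears a methyl group and an amino group, and its double bond runs to C4, a methylene end. The other is `[H]/N=[CH:1]\N=N/[H]`, an open chain with one carbon atom. That carbon, C1, bears H1, a double bond to a nitrogen that carries a hydrogen, and a single bond to a nitrogen of a nitrogen-nitrogen double bond. The second nitrogen of that double bond also carries a hydrogen.

Where does each reacting atom go? H1 passes from C1 to C7: C1-H1 breaks and C7-H1 forms. C4 joins C1: C4-C1 forms, and C7-C4 drops to a single bond.

What do the reacting atoms make at the saddle point? They form a ring of four atoms: C1, C4, C7 and H1.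

What is new in the product, `[H]/N=N\[C:1]([CH2:4][CH:7](C)N)=N\[H]`? C1 now bears C4 in place of H1, and C7 now bears the former H1 beside its methyl and amino groups.

Gas phase, electronic energies, barriers from the separated molecules; the geometries come from B3LYP-D3(BJ)/def2-SVP. This step's barrier is 40.4 kcal/mol at B3LYP/def2-SVP and 34.5 kcal/mol at B3LYP-D3(BJ)/def2-SVP: it moves by -5.9 kcal/mol. The 86 steps of its class computed alike show -5.7 kcal/mol in the median for that change, eight of ten between -7.4 kcal/mol and -4.2 kcal/mol: this step lies inside that span. A next step of this class computed alike: its barrier at B3LYP/def2-SVP plus the class's median, give or take 1.7 kcal/mol, is what to expect at B3LYP-D3(BJ)/def2-SVP: it held in eight of ten or more of these steps. With nothing added this step's barriers at B3LYP/def2-SVP and at B3LYP-D3(BJ)/def2-SVP lie 5.9 kcal/mol apart; adding the median gives 34.7 kcal/mol and leaves 0.2 kcal/mol: within the allowance. The 86 steps counted include this step.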